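In `CC(=O)[CH:4]=[N+:2]=[N-:6]` the carbon C4 carries an acetyl group and a hydrogen and is joined to N2, which bears the formal positive charge; the terminal N6 bears the negative one. In `CCO[C:7](C)=[CH2:5]` the carbon C7 carries an ethoxy group and a methyl group, while C5 is an unsubstituted methylene end. The product `CCO[C@@:7]1(C)[N:6]=[N:2][C@@H:4](C(C)=O)[CH2:5]1` is a ring of five atoms in which N6 is attached to the carbon with the ethoxy group and C4 to the methylene carbon. Two bonds form: C4-C5 is a new bond, and N6-C7 is a new bond. C4-N2 drops to a single bond, and C5-C7 drops to a single bond as well. At the saddle point the reacting atoms form a ring of five atoms, and the carbonyl of the acetyl group is turned s-trans to the reacting C4-N2 double bond. How high is the barrier of this ring closure? From which starting point is it counted, and what does each level of theory give for the same geometries? An energy needs a convention: energies are given in electronic energy at ωB97M-V/def2-TZVP//B3LYP-D3(BJ)/def2-SVP in the gas phase, unless something else is named, and a barrier is counted from the separated molecules. In that convention the calculation finds a barrier in electronic energy above the separated molecules at ωB97M-V/def2-TZVP//B3LYP-D3(BJ)/def2-SVP in the gas phase that comes to 24.4 kcal/mol. The two molecules can also meet in a complex ahead of the saddle point, and this complex is a second starting point of the count. From there the same saddle point has a barrier in electronic energy above the complex of the two partners at ωB97M-V/def2-TZVP//B3LYP-D3(BJ)/def2-SVP in the gas phase that comes to 25.2 kcal/mol. How far apart do the two zeros lie? In the computed energies, counted from the complex of the two partners the barrier in electronic energy at B3LYP-D3(BJ)/def2-SVP in the gas phase is 3.3 kcal/mol higher than counted from the separated molecules. The depth of the complex is no sharp number here: in a double-zeta basis close partners borrow each other's basis functions, and that lowers both the complex and the transition state by a few kcal/mol against the separated molecules. What do the several functionals give for one and the same saddle point? Side by side, with the saddle point and the minima on both sides kept as optimised at B3LYP-D3(BJ)/def2-SVP, the barrier in electronic energy above the separated molecules in the gas phase comes to 19.2 kcal/mol at B3LYP-D3(BJ)/def2-SVP, 26.4 kcal/mol at M06-2X/def2-TZVP, 22.4 kcal/mol at PBE0-D3(BJ)/def2-TZVP, 26.6 kcal/mol at ωB97X-D/def2-TZVP and 24.4 kcal/mol at ωB97M-V/def2-TZVP. How large is each of the shifts? For the first functional, in electronic energy in the gas phase, the change from B3LYP-D3(BJ)/def2-SVP to M06-2X/def2-TZVP//B3LYP-D3(BJ)/def2-SVP raises the barrier, counted from the separated molecules, by 7.2 kcal/mol. For the next one, in electronic energy in the gas phase, the change from B3LYP-D3(BJ)/def2-SVP to PBE0-D3(BJ)/def2-TZVP//B3LYP-D3(BJ)/def2-SVP raises the barrier, counted from the separated molecules, by 3.2 kcal/mol. Finally, in electronic energy in the gas phase, the change from B3LYP-D3(BJ)/def2-SVP to ωB97X-D/def2-TZVP//B3LYP-D3(BJ)/def2-SVP raises the barrier, counted from the separated molecules, by 7.3 kcal/mol.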